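`C=C/[CH:7]=[N+:1](/C)[O-:6].C/[CH:8]=[CH:2]/C(F)(F)F`

Two bonds have to be made, C7-C2 and O6-C8, and at this stage the drawing is the only thing to trust: `C=C/[CH:7]=[N+:1](/C)[O-:6].C/[CH:8]=[CH:2]/C(F)(F)F>>C=C[C@@H:7]1[N:1](C)[O:6][C@H:8](C)[C@H:2]1C(F)(F)F`. Read it atom by atom. In the nitrone `C=C/[CH:7]=[N+:1](/C)[O-:6]`, C7 carries the vinyl group and is double-bonded to N1; N1 also carries a methyl group and O6, with a formal positive charge on N1 and a formal negative charge on O6. In the alkene `C/[CH:8]=[CH:2]/C(F)(F)F`, C8 carries a methyl group, C2 carries the trifluoromethyl group, and the two are joined by a double bond.

On the product side, C7-N1 drops to a single bond and C2-C8 drops to a single bond. N1 and O6 carry no formal charges there. The new bonds tie C7 to C2 and O6 to C8, and the drawn product `C=C[C@@H:7]1[N:1](C)[O:6][C@H:8](C)[C@H:2]1C(F)(F)F` has a ring of five atoms: N1, O6, C8, C2 and C7. The vinyl group stays on C7, the methyl group on C8 and the trifluoromethyl group on C2.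

The step drawn here, read from left to right, is a 1,3-dipolar cycloaddition of a nitrone to an alkene.

The path taken here passes through the exo transition state, with the methyl group on C8 as the reference group. A drawing carries no energies and no distances, and those are what a sceptic wants to see. The terms of the account come next. Unless something else is named, barriers are counted from the complex of the two partners and given in electronic energy, in the gas phase, at B3LYP-D3(BJ)/def2-SVP. Likewise, bond orders are Wiberg bond orders in the IAO basis. The path has a single stage.

Where do C7 and O6 stand relative to their partners C2 and C8? 27% into the stretch of the path in which the bonds change, the electronic energy at B3LYP-D3(BJ)/def2-SVP in the gas phase stands at 12.3 kcal/mol above the complex of the two partners; C7-C2 is 2.51 Å long (bond order 0.12), O6-C8 is 2.22 Å long (0.17).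

Where does the transition state lie? The transition state lies at 54% of the stretch of the path in which the bonds change.

How high is that saddle point? The calculation gives a barrier of 17.7 kcal/mol at B3LYP-D3(BJ)/def2-SVP in the gas phase, in electronic energy, above the complex of the two partners. Beside it stands a barrier of 19.2 kcal/mol at ωB97M-V/def2-TZVP//B3LYP-D3(BJ)/def2-SVP in the gas phase, in electronic energy, above the complex of the two partners.

How far have C7-C2 and O6-C8 come at the saddle point, taken as a pair? Early or late is judged here by the bond orders: on average the two forming bonds have come 43% of their way at the transition state (early under 40%, late over 60%), which makes it central; the place on the way, in per cent of the stretch, is a second measure.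

And what do C7-C2 and O6-C8 look like on the far side of the saddle point? 77% into the stretch of the path in which the bonds change, the electronic energy at B3LYP-D3(BJ)/def2-SVP in the gas phase stands at 10.2 kcal/mol above the complex of the two partners; C7-C2 is 1.93 Å long (bond order 0.69), O6-C8 is 1.72 Å long (0.72).

Note that the path goes on beyond the point at 77% of that stretch: the energy there is still 24.7 kcal/mol above the minimum at the product end of the path. The whole step comes with a reaction energy of -14.5 kcal/mol at B3LYP-D3(BJ)/def2-SVP in the gas phase, in electronic energy, between the minima at the two ends of the path.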